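In `[H]/N=[CH:7]\[CH:2](O)[C:9](C)=[O:3]` the carbon C2 carries three different neighbours: a hydroxyl group, the imine carbon C7, and the carbonyl carbon C9, which bears a methyl group and the oxygen O3. C7 is doubly bonded to a nitrogen that holds one hydrogen. In the product `[H]/N=[CH:7]\[O:3]/[C:9](C)=[CH:2]/O` the imine carbon is no longer attached to C2 and stands on O3. The whole change is `[H]/N=[CH:7]\[CH:2](O)[C:9](C)=[O:3]>>[H]/N=[CH:7]\[O:3]/[C:9](C)=[CH:2]/O`.

Reading the two drawings against each other names the bonds involved. C7-O3 forms. C7-C2 breaks. C9-C2 rises to a double bond, and C9-O3 drops to a single bond. The imine group thus passes from carbon to oxygen across the carbonyl unit, and the hydroxyl group ends on a carbon-carbon double bond. At the saddle point the reacting atoms C7, C2, C9 and O3 form a ring of four atoms.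

The saddle point and the minima on both sides of it were optimised at B3LYP-D3(BJ)/def2-SVP; each further level enters as a single point on these geometries. Two things are open. How high is the barrier of this migration? By how much does the number differ when the dispersion term is left out, and when another level is taken?

A convention comes before any energy: the level is B3LYP-D3(BJ)/def2-SVP in the gas phase and the energies are given in electronic energy, unless something else is named; a barrier is counted from the minimum at the reactant end of the path.

The shifts are taken up ahead of the barriers. For the dispersion correction, at B3LYP-D3(BJ)/def2-SVP, in electronic energy, the D3(BJ) dispersion term moves the barrier, counted from the minimum at the reactant end of the path, by 0.4 kcal/mol, which counts as about the same. For the other level considered, the calculation finds that going from B3LYP-D3(BJ)/def2-SVP to ωB97M-V/def2-TZVP//B3LYP-D3(BJ)/def2-SVP, in electronic energy in the gas phase, raises the barrier, counted from the minimum at the reactant end of the path, by 3.5 kcal/mol. What is shown concerns these levels and this single saddle point.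

The reaction energies deserve separate mention. The geometry's own level yields a reaction energy in electronic energy between the minima at the two ends of the path at B3LYP-D3(BJ)/def2-SVP in the gas phase that comes to 8.5 kcal/mol. With the dispersion term removed, the computed result is a reaction energy in electronic energy between the minima at the two ends of the path at B3LYP/def2-SVP//B3LYP-D3(BJ)/def2-SVP in the gas phase that comes to 7.5 kcal/mol. The third level affords a reaction energy in electronic energy between the minima at the two ends of the path at ωB97M-V/def2-TZVP//B3LYP-D3(BJ)/def2-SVP in the gas phase that comes to 10.1 kcal/mol.

As for the barriers themselves, on the geometries optimised at B3LYP-D3(BJ)/def2-SVP, the saddle point's and those of the minima on both sides, the barrier in electronic energy above the minimum at the reactant end of the path in the gas phase comes to 62.3 kcal/mol at B3LYP-D3(BJ)/def2-SVP, 61.9 kcal/mol at B3LYP/def2-SVP and 65.8 kcal/mol at ωB97M-V/def2-TZVP.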